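The bonds to be made and broken are read from the reaction as drawn: `C[C:2]#[N+:5][N-:1]c1ccccc1.C[CH:3]=[CH2:9]>>C[C:2]1=[N:5][N:1](c2ccccc2)[CH2:9][C@H:3]1C`. The step drawn here, read from left to right, is a 1,3-dipolar cycloaddition of a nitrile imine to an alkene. On the left stands the nitrile imine `C[C:2]#[N+:5][N-:1]c1ccccc1`: C2 bears a methyl group and is joined to N5, which carries the formal positive charge, while N1, with the formal negative charge, bears a phenyl group. Its partner is propene, `C[CH:3]=[CH2:9]`, in which C3 bears a methyl group and one hydrogen and C9 is the methylene end of the double bond. On the right stands a single molecule, `C[C:2]1=[N:5][N:1](c2ccccc2)[CH2:9][C@H:3]1C`, with a five-membered ring of C2, N5, N1, C9 and C3 and no formal charges. The ring consists of three carbons and two adjacent nitrogens. Two bonds form: C2-C3 joins the nitrile carbon to the methyl-bearing alkene carbon, and N1-C9 joins the phenyl-bearing nitrogen to the methylene end. No pair of bonded atoms comes apart as drawn: C3-C9 drops to a single bond, and C2-N5, triple on the left, is double on the right. In the product, C3 is a stereocentre drawn with one configuration, bearing a methyl group, a hydrogen, C2 and C9. Both levels are run on one set of geometries, from B3LYP-D3(BJ)/def2-SVP; by reaction energy is meant the difference between the separate, relaxed molecules of the two sides; all energies are electronic energies in the gas phase. The reaction energy of this step is -63.8 kcal/mol at B3LYP-D3(BJ)/def2-SVP, -68.3 kcal/mol at ωB97M-V/def2-TZVP; the shift is -4.5 kcal/mol. Within the class, over 323 counted steps, the shift has a median of -5.1 kcal/mol, eight of ten from -6.4 kcal/mol to -2.9 kcal/mol; this step is among those counted and lies inside that span. On a further step of the class, take 5.1 kcal/mol off the value at B3LYP-D3(BJ)/def2-SVP, and the result estimates that step's reaction energy at ωB97M-V/def2-TZVP, usually to within 2.2 kcal/mol (how far that span reaches from its median); that margin is on the change of level alone. On this step: -63.8 kcal/mol less 5.1 kcal/mol gives -68.9 kcal/mol; at ωB97M-V/def2-TZVP the calculation gives -68.3 kcal/mol, 0.6 kcal/mol away, inside the margin.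

How often such an estimate holds was counted on some computed cases of the class; for further cases it may hold less often.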